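`[H]/N=[CH:5]/C.C[NH:9]N`

The forecaster thought first of the ring: it pictured C5, H5, H9 and N9 as a small closed arrangement in which dihydrogen must be expelled, and it expected such an arrangement to be costly. The structures themselves set the task. The reactants are the imine `[H]/N=[CH:5]/C` and the hydrazine `C[NH:9]N`. In the imine, C5 carries H5, a methyl group and the doubly bonded nitrogen. In the hydrazine, N9 carries H9, a methyl group and an amino group. The products are `[H]/N=[C:5](/C)[N:9](C)N` and `[H][H]`. Between these pictures N9-C5 forms and H9-H5 forms, while C5-H5 breaks and N9-H9 breaks.

On the barrier, the forecaster reasoned that the energy balance of the two sides would be close to even, so that it should do nothing much to ease the climb. The forecaster argued that some polar help would be available. It reasoned that H5 could depart with hydridic character and that H9 would be protic. The forecaster thought that the amino neighbour should sharpen N9 as a nucleophile. The barrier was therefore expected to stay very high, though below that of a purely nonpolar case of this kind.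

On the geometry, the forecaster reasoned that the lone pair on N9 would have to push H5 out, so that N9 should stand fairly close to C5 at the saddle point. The bond N9-H9 was expected to be clearly stretched but not broken. On the position of the transition state, the forecaster thought that a product-like reading could be defended. It reasoned, however, that the near-even energy balance and a partly transferred H9 should point to a central position, and central was its guess.

The RGD1 data set gives the saddle point and the energies: electronic energies at B3LYP-D3/TZVP in the gas phase, each side as the set optimised it, each molecule on its own. Ours, on the set's geometries, are the bond orders (Wiberg, IAO basis) and the IAO charges, at B3LYP-D3(BJ)/def2-SVP. The set assigned the saddle point to this reaction with a trained classifier, and it reports no path followed from it at a DFT level.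

The geometry of the four-membered ring of reacting atoms comes before the energies. For the new bond between nitrogen and carbon, the optimised saddle point has N9-C5 measuring 1.58 Å at the transition state. On that distance, the forecast of 1.62 Å for N9-C5 came out 0.04 Å too long, which counts as a hit. The bond from nitrogen to its hydrogen is the next to ask about, and the same structure shows N9-H9 measuring 1.09 Å. The forecast of 1.25 Å for N9-H9 came out 0.16 Å too long. The remaining two sides of the ring appear as C5-H5 measuring 1.95 Å and H9-H5 measuring 1.43 Å.

Bond orders describe the same picture in another currency. Among the two forming bonds, the bond order of H9-H5 at the transition state, 0.19, is smaller than that of N9-C5, 0.79. Among the two breaking bonds, the bond order of C5-H5 at the transition state, 0.24, is smaller than that of N9-H9, 0.66. Expressed as shares of each bond's change between the reactant side and the product side: N9-C5 has made 71% of its change in bond order at the transition state, and C5-H5 has made 74% of its change in bond order. For the two bonds that involve H9, N9-H9 has made 29% of its change in bond order, and H9-H5 has made 19% of its change in bond order. The spread among the four is condensed into a synchronicity of 0.66 at the transition state. On average the four forming and breaking bonds stand at 48% of their change in bond order at the transition state. As to where the saddle point stands between the two sides, the blind forecast that the transition state would be central holds: the transition state is central.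

What these numbers show is limited to one structure and the two sides it is assigned to; they describe shares of change in a single picture and nothing about what lies between the pictures.

The energies remain. The two sides differ by a reaction energy that comes to 1.2 kcal/mol. For the back reaction the data set implies a 66.2 kcal/mol reverse barrier above the separate products. In the forward direction the calculation gives a barrier of 67.3 kcal/mol above the separate reactants. Against this value, the blind forecast of 83.0 kcal/mol for the barrier came out 15.7 kcal/mol too high.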